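`CC(C)/[CH:6]=[S+:1]/[O-:2].O=C[CH:9]=[CH2:4]`

Student: What does swapping the formyl group on C9 for an oxazol-2-yl ring do to this cycloaddition?

Tutor: Start with the structures as drawn. The first partner, `CC(C)/[CH:6]=[S+:1]/[O-:2]`, has an isopropyl group on C6, with C6 joined to S1 and S1 joined to O2. The second partner is `[CH2:4]=[CH:9]C=O` in the formyl member and `[CH2:4]=[CH:9]c1ncco1` in the oxazol-2-yl member. In each, C4 is a methylene end and C9 is the alkene carbon that carries the group. Two bonds form, C6-C9 and O2-C4, and a ring of five atoms closes. The group that varies sits on C9 itself, an atom that gains a bond.

From the structures, the forecaster reasoned that a formyl group would strongly lower the alkene orbital energies. It reasoned that the oxazol-2-yl ring would accept electron density less than a carbonyl. The forecaster expected that the ring's conjugation with the alkene would be partly broken at the transition state. It concluded that the formyl member would reach its transition state more easily. The forecaster also guessed how wide the gap between the two barriers would be.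

What follows is electronic energy at ωB97M-V/def2-TZVP on geometries from B3LYP-D3(BJ)/def2-SVP in the gas phase wherever nothing else is named, with each barrier counted from the separated molecules. The blind forecast that the formyl member would have the lower barrier holds: the barrier in electronic energy above the separated molecules at ωB97M-V/def2-TZVP//B3LYP-D3(BJ)/def2-SVP in the gas phase for the formyl member, 16.1 kcal/mol, is lower than that for the oxazol-2-yl member, 18.4 kcal/mol. As for the size of the gap, the blind forecast of 3.0 kcal/mol for the gap by which the formyl member would lie below the other, both barriers taken in electronic energy above the separated molecules at ωB97M-V/def2-TZVP//B3LYP-D3(BJ)/def2-SVP in the gas phase, came out 0.7 kcal/mol too large, which counts as a hit.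

With the ring in place of the formyl group on C9, the barrier in electronic energy above the separated molecules at ωB97M-V/def2-TZVP//B3LYP-D3(BJ)/def2-SVP in the gas phase of the oxazol-2-yl member lies 2.3 kcal/mol above that of the formyl member.

Now look at each transition state. In the calculation both are exo, with the reacting atoms in a ring of five atoms, and the formyl member is s-trans. The bond orders are of Wiberg's kind, in the IAO basis and the charges are IAO charges, at B3LYP-D3(BJ)/def2-SVP. Take the atom carrying the group: the formyl member shows C9 with a charge of -0.24 e at the transition state of the formyl member, and the oxazol-2-yl member shows C9 with a charge of -0.22 e at the transition state of the oxazol-2-yl member.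

Then come the two new bonds, C6-C9 and O2-C4, and the other reacting atoms. How far has each bond come, and what charge sits on those atoms? The two members are about the same in the share of its change in bond order that C6-C9 has made, the share of its change in bond order that O2-C4 has made, the charge on C6, the charge on O2 and the charge on C4, all at the transition state. On the position along the path, the transition state is early in both members.

At the end of the step, the reaction energy in electronic energy between the separate, relaxed molecules of the two sides at ωB97M-V/def2-TZVP//B3LYP-D3(BJ)/def2-SVP in the gas phase for the oxazol-2-yl member, -34.1 kcal/mol, is lower than that for the formyl member, -32.5 kcal/mol. Finally, you can set beside that gap between the barriers the fact that the barrier in electronic energy above the separated molecules at B3LYP-D3(BJ)/def2-SVP in the gas phase for the oxazol-2-yl member, 6.8 kcal/mol, is higher than that for the formyl member, 4.2 kcal/mol.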